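`CC(C)[C:9]#[N+:2][O-:7].CO[C:1]#[CH:8]`

An isopropyl group sits on C9 of the nitrile oxide `CC(C)[C:9]#[N+:2][O-:7]`, and a methoxy group sits on C1 of the alkyne `CO[C:1]#[CH:8]`, whose other carbon, C8, carries a hydrogen; the product as drawn is `CO[c:1]1[o:7][n:2][c:9](C(C)C)[cH:8]1`. The step drawn here, read from left to right, is a 1,3-dipolar cycloaddition of a nitrile oxide to an alkyne. In the nitrile oxide, the atoms C9, N2 and O7 form an open chain: a triple bond joins C9 to N2, N2 bears a formal positive charge, and O7, singly bonded to N2, bears a formal negative charge. The two ends of that chain, C9 and O7, are the atoms that react with the alkyne, in which a triple bond joins C1 to C8. Two bonds form: C9-C8 joins the carbon bearing the isopropyl group to the carbon bearing the hydrogen, and O7-C1 joins the negatively charged oxygen to the carbon bearing the methoxy group. C9-N2 and C8-C1, each drawn triple in its reactant, are ring bonds in the product. The five-membered ring of the product runs O7, N2, C9, C8, C1 and carries no formal charges. A barrier is counted from the separated molecules; the barriers told here are electronic energies, all at B3LYP-D3(BJ)/def2-SVP; the structures are the gas-phase ones throughout, and a solvent model is laid on them in single-point calculations. For this step the calculation gives a barrier of 7.8 kcal/mol in the gas phase and of 9.2 kcal/mol in a conductor-like polarizable continuum model of toluene, and the shift is +1.4 kcal/mol. In the class as counted, 285 steps, a median shift of +1.1 kcal/mol is found, and a span of +0.6 kcal/mol to +1.6 kcal/mol for eight of ten; this step, itself counted, lies within that span. As for a further step of this class, the barrier in the conductor-like model of toluene is estimated as the one in the gas phase plus 1.1 kcal/mol, in most cases within 0.5 kcal/mol, the span's greatest distance from the median; such a margin leaves the continuum model's own error aside. For the step at hand, 7.8 kcal/mol plus 1.1 kcal/mol gives 8.9 kcal/mol; in the conductor-like model of toluene the calculation finds 9.2 kcal/mol, so that 0.3 kcal/mol lies between the two, inside the margin; the barrier in the gas phase, left as it is, lies 1.4 kcal/mol from the value computed in the conductor-like model of toluene.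

How often such an estimate holds was counted on some computed cases of the class; for further cases it may hold less often.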